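A: We stand at the reactant end of the path, with the bicyclic reactant whole and every one of its bonds in place. The step to follow is `CC(=O)[C@H]1[C@H](N(C)C)[C@@H:3]2[CH:2]=[CH:8][C@H:6]1[C:9](=O)[O:7]2>>O=[C:9]=[O:7].CC(=O)[C@H]1[C@H](N(C)C)[CH:3]=[CH:2][CH:8]=[CH:6]1`.

B: What joins what in that reactant?

A: C3 and C6 are the bridgeheads, and three bridges run between them. One bridge is the ring double bond between C2 and C8, with C2 on C3 and C8 on C6. The second bridge holds two saturated carbons: the one on C3 carries the dimethylamino group, and the one on C6 carries the acetyl group. The third bridge is C9 and O7, with O7 on C3, C9 on C6, and a carbonyl oxygen on C9.

B: And which bonds have to change to reach the products?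

A: C6-C9 breaks and C3-O7 breaks, so two bonds are lost and the third bridge leaves as carbon dioxide. O7-C9 rises to a double bond in that molecule. In the ring that stays, C2-C3 rises to a double bond, C6-C8 rises to a double bond, and C8-C2 drops to a single bond. The acetyl and dimethylamino groups stay on that ring.

A: The step drawn here, read from left to right, is a retro-Diels-Alder loss of carbon dioxide from the bicyclic adduct of a 2-pyrone and an alkene.

B: On what footing do the numbers stand?

A: For the energies, unless something else is named, an energy here is an electronic energy at B3LYP-D3(BJ)/def2-SVP in the gas phase, and a barrier is counted from the minimum at the reactant end of the path. For the bonds, by bond order is meant the Wiberg bond order in the IAO basis.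

B: Then the two breaking bonds. How long are C6-C9 and C3-O7 partway along the path?

A: At 24% of the stretch of the path in which the bonds change the electronic energy at B3LYP-D3(BJ)/def2-SVP in the gas phase is 23.1 kcal/mol above the minimum at the reactant end of the path, with C6-C9 at 1.57 Å (bond order 0.87), C3-O7 at 1.91 Å (0.63).

B: Do C3-O7 and C6-C9 change together or one after the other?

A: Along the path C3-O7 changes before C6-C9. C3-O7 reaches half of its change at 38% of the stretch of the path in which the bonds change, and C6-C9 reaches half of its change at 60% of that stretch.

B: Where does the transition state lie?

A: The transition state lies at 53% of that stretch. The two breaking bonds have made 55% of their change in bond order at the transition state, on average: by that measure (under 40% early, over 60% late) it is central; where it lies on the way, in per cent of the stretch, is another measure.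

B: Which of C3-O7 and C6-C9 has come further at that saddle point?

A: At the transition state, C3-O7 is further along than C6-C9.

B: How high is it?

A: The calculation gives a barrier of 32.5 kcal/mol in electronic energy above the minimum at the reactant end of the path at B3LYP-D3(BJ)/def2-SVP in the gas phase. Beside that figure stands a barrier of 39.5 kcal/mol in electronic energy above the minimum at the reactant end of the path at ωB97M-V/def2-TZVP//B3LYP-D3(BJ)/def2-SVP in the gas phase.

B: And what of C6-C9 and C3-O7 beyond the barrier?

A: At 96% of the stretch of the path in which the bonds change the electronic energy at B3LYP-D3(BJ)/def2-SVP in the gas phase is 14.9 kcal/mol above the minimum at the reactant end of the path, with C6-C9 at 2.37 Å (bond order 0.09), C3-O7 at 2.46 Å (0.03). At 96% of that stretch the path is not yet at its end: the energy there lies 22.7 kcal/mol above the minimum at the product end of the path. The step has a -7.8 kcal/mol reaction energy in electronic energy between the minima at the two ends of the path at B3LYP-D3(BJ)/def2-SVP in the gas phase.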